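A: Take what the forecaster could see: the structures, the bonds that change, the level, the medium and the question asked. It could see no number from the calculation, neither an energy nor a distance. The step as drawn is `C[C:2]1=[C:7](c2c(F)c(F)c(F)c(F)c2F)[CH2:8][O:4][S@:9](=O)[CH2:3]1>>C[C:2]([C:7](c1c(F)c(F)c(F)c(F)c1F)=[CH2:8])=[CH2:3].O=[S:9]=[O:4]`.

B: Read the reactant for me.

A: Six atoms make up the ring: C2, C7, C8, O4, S9 and C3, with a double bond between C2 and C7. C2 carries a methyl group, C7 a pentafluorophenyl group, and S9 an oxygen outside the ring. C3-S9 and C8-O4 break. C3-C2, C7-C8 and O4-S9 each rise to a double bond, and C2-C7 drops to a single bond. S9 leaves with its two oxygens, O4 among them. The step drawn here, read from left to right, is a retro-hetero-Diels-Alder loss of sulfur dioxide from a sultine to a diene.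

B: What did the forecaster make of the barrier?

A: The forecaster reasoned that C3-S9 and C8-O4 were both weak bonds. Their weakness should keep the barrier down. The forecaster thought the two groups on C2 and C7 would help by stabilising the growing conjugated system. From these points the forecaster inferred a definite figure for the barrier.

B: And the two breaking bonds at the saddle point?

A: The forecaster judged C3-S9 the longer and weaker bond. It expected that bond to be stretched most and C8-O4 to be stretched less.

B: What did it picture for the saddle point's place on the path?

A: The forecaster argued that losing a stable small molecule and forming a conjugated diene carried little electronic penalty. The transition state should then stand midway between reactant and product.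

B: Now the calculation. How high is the barrier?

A: Barriers are counted from the reactant at its lowest located minimum; unless something else is named they are given in electronic energy with zero-point energy, in the gas phase, at ωB97M-V/def2-TZVP//B3LYP-D3(BJ)/def2-SVP.

B: Does the height depend on the method?

A: Keeping the structures of the saddle point and of the minima on both sides as B3LYP-D3(BJ)/def2-SVP gave them, the barrier in electronic energy with zero-point energy above the reactant at its lowest located minimum in the gas phase is 18.7 kcal/mol at B3LYP-D3(BJ)/def2-SVP, 19.7 kcal/mol at B3LYP/6-31G(d), 17.8 kcal/mol at B3LYP-D3(BJ)/6-31G(d), 23.7 kcal/mol at M06-2X/def2-TZVP and 23.0 kcal/mol at ωB97M-V/def2-TZVP. The blind forecast of 23.0 kcal/mol for the barrier in electronic energy with zero-point energy above the reactant at its lowest located minimum at ωB97M-V/def2-TZVP//B3LYP-D3(BJ)/def2-SVP in the gas phase came out exactly right, which counts as a hit.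

B: Does a continuum medium move it?

A: Going from the gas phase to the SMD (solvation model based on density) continuum model of toluene at B3LYP-D3(BJ)/def2-SVP, in electronic energy, moves the barrier, counted from the reactant at its lowest located minimum, by 0.6 kcal/mol, which counts as about the same. Going from the gas phase to the SMD (solvation model based on density) continuum model of acetonitrile at B3LYP-D3(BJ)/def2-SVP, in electronic energy, moves the barrier, counted from the reactant at its lowest located minimum, by 0.5 kcal/mol, which counts as about the same.

B: And the two sides of the step?

A: The step carries a reaction energy of 7.2 kcal/mol in electronic energy with zero-point energy between the separate, relaxed molecules of the two sides at ωB97M-V/def2-TZVP//B3LYP-D3(BJ)/def2-SVP in the gas phase.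

B: What sort of path connects them?

A: The path has a single stage, and the saddle point has a single imaginary frequency of 371i cm-1. At that saddle point the reacting atoms form an endo ring of six atoms.

B: Now C3-S9.

A: The optimised reactant has a C3-S9 distance of 1.88 Å at the reactant end of the path, and the saddle point shows a C3-S9 distance of 2.27 Å at the transition state. The forecast of 2.50 Å for C3-S9 came out 0.23 Å too long.

B: And C8-O4?

A: That bond runs from a C8-O4 distance of 1.44 Å at the reactant end of the path to a C8-O4 distance of 1.95 Å at the transition state. The forecast of 2.05 Å for C8-O4 came out 0.10 Å too long, which counts as a hit. But C8-O4 has lengthened more than C3-S9, so the guess that C3-S9 would be stretched most does not hold.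

B: How do the two share the motion across the saddle point?

A: C3-S9 makes up 24% of the stretching of the two breaking bonds in the imaginary mode, and C8-O4 makes up 76% of the stretching of the two breaking bonds in the imaginary mode.

B: How far have the bonds come, then?

A: Charges are IAO charges and bond orders are Wiberg bond orders in the IAO basis, at B3LYP-D3(BJ)/def2-SVP. The bond order of C3-S9 at the transition state, 0.41, and that of C8-O4, 0.41, are about the same. Around them the carbon frame has C3-C2 with a bond order of 1.36 at the transition state, C7-C8 with a bond order of 1.40 and C2-C7 with a bond order of 1.35. The departing fragment has O4-S9 with a bond order of 1.10. On the oxygen, the calculation has a charge of -0.57 e on O4 at the reactant end of the path and then a charge of -0.68 e on O4 at the transition state. On the sulfur, it has a charge of 1.25 e on S9 at the reactant end of the path and then a charge of 1.27 e on S9 at the transition state.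

B: And as progress along the path?

A: C3-S9 has covered 53% of the way to its product bond order, and C8-O4 has covered 57% of the way to its product bond order. The two breaking bonds have made 55% of their change in bond order on average, with a synchronicity of 0.96 at the transition state. The blind forecast that the transition state would be central holds: the transition state is central.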